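On seeing `C#C[C@H]1N[C@H:8]1[C:5]#[N:1]` and `[C-:5]#[N+:1][C@@H:8]1N[C@@H]1C#C`, the forecaster thought of a shift of the cyano group on a single carbon. The drawn structures say what has to happen. C8 is a carbon of the three-membered ring that also holds the ring nitrogen, and it bears the cyano group through C5. In the labelled reaction `C#C[C@H]1N[C@H:8]1[C:5]#[N:1]>>C#C[C@H]1N[C@H:8]1[N+:1]#[C-:5]` the C8-C5 bond breaks and the C8-N1 bond forms. The cyano group turns round on C8 and ends as the isocyano group, with a formal positive charge on N1 and a formal negative charge on C5. The ethynyl group stands on the other ring carbon and takes no part in the bond changes.

The forecaster pictured a triangle of C8, C5 and N1, in which the cyanide unit would lie side-on across C8. It reasoned that such an arrangement should have the character of an ion pair, with positive charge expected on C8 and negative charge expected on the migrating unit. The forecaster held that the barrier would depend on how well C8 could carry that charge. A carbon inside a three-membered ring was expected to carry it poorly, while the neighbouring ring nitrogen was expected to soften the cost with its lone pair. The ethynyl group was thought to be too remote to count. The forecaster concluded that the barrier should lie above that of a simple alkyl nitrile, and that it should also contain the cost of reaching a product expected to be the less stable isomer. The forecaster argued that such a climb should place the transition state on the product side. It reasoned that the breaking bond would therefore be well stretched, and that the forming bond would already be the shorter of the two.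

The geometry comes before the energies. The reacting atoms of the located saddle point form a ring of three atoms, and the calculation gives it a single imaginary frequency of 408i cm-1. For reference, the calculation gives a C8-C5 distance of 1.45 Å at the reactant end of the path and a C8-N1 distance of 1.39 Å at the product end of the path. At the saddle point the distances are 1.80 Å for C8-N1 and 1.71 Å for C8-C5 at the transition state. The guess that the forming bond would be the shorter of the two does not hold. As for the course of the path, along the path the bonds change in one stage.

How far each bond has gone is a matter of bond orders, and here by bond order is meant the Wiberg bond order in the IAO basis, by charge the IAO charge, at B3LYP-D3(BJ)/def2-SVP. The calculation gives a bond order of 0.43 for C8-N1 at the transition state and a bond order of 0.60 for C8-C5. On that scale, the two forming and breaking bonds have made 43% of their change in bond order on average. The charges speak to the ion-pair picture. For C8 the calculation gives a charge of -0.06 e on C8 at the reactant end of the path and a charge of 0.07 e on C8 at the transition state. For C5 it gives a charge of 0.11 e on C5 at the reactant end of the path and a charge of -0.08 e on C5 at the transition state.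

The remaining question is the height of the saddle point, and for the energies the level is ωB97M-V/def2-TZVP//B3LYP-D3(BJ)/def2-SVP in the gas phase and the energies are given in electronic energy, unless something else is named; a barrier is counted from the minimum at the reactant end of the path. The calculation gives a 58.4 kcal/mol barrier in electronic energy above the minimum at the reactant end of the path at ωB97M-V/def2-TZVP//B3LYP-D3(BJ)/def2-SVP in the gas phase. The isocyano product lies at a reaction energy of 19.1 kcal/mol in electronic energy between the minima at the two ends of the path at ωB97M-V/def2-TZVP//B3LYP-D3(BJ)/def2-SVP in the gas phase. A look across the functionals is also available: the same saddle point gives a barrier in electronic energy above the minimum at the reactant end of the path in the gas phase of 62.1 kcal/mol at B3LYP-D3(BJ)/def2-SVP, 59.0 kcal/mol at M06-2X/def2-TZVP and 58.4 kcal/mol at ωB97M-V/def2-TZVP.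

The guesses can now be taken one at a time. On the barrier, the blind forecast of 58.0 kcal/mol for the barrier in electronic energy above the minimum at the reactant end of the path at ωB97M-V/def2-TZVP//B3LYP-D3(BJ)/def2-SVP in the gas phase came out 0.4 kcal/mol too low, which counts as a hit. On the forming bond, the blind forecast of 1.80 Å for C8-N1 at the transition state came out exactly right, which counts as a hit. On the breaking bond, the forecast of 1.85 Å for C8-C5 came out 0.14 Å too long, which counts as a hit. On the position of the saddle point along the path, the blind forecast that the transition state would be late does not hold: the saddle point is central.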